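`FC(F)(F)[C:9]#[N+:6][O-:2].C/[CH:4]=[N:7]/c1ccc(Cl)cc1>>C[C@@H:4]1[O:2][N:6]=[C:9](C(F)(F)F)[N:7]1c1ccc(Cl)cc1`

`C=C[C:9]#[N+:6][O-:2].C/[CH:4]=[N:7]/c1ccc(Cl)cc1>>C=C[C:9]1=[N:6][O:2][C@H:4](C)[N:7]1c1ccc(Cl)cc1`

One class holds both reactions shown: taken from left to right as drawn, either one is a 1,3-dipolar cycloaddition of a nitrile oxide to an imine.

One group is exchanged between the two reactions: the substituent on C9 is a trifluoromethyl group in the trifluoromethyl member and a vinyl group in the vinyl member. The left-hand side of each reaction holds two separate molecules. One is the nitrile oxide, where C9 is triply bonded to N6, N6 carries a formal positive charge and O2, bonded to N6, carries a formal negative charge. The other, identical in both members, is the imine, where C4 is doubly bonded to N7 and N7 bears the chlorophenyl ring. The right-hand side of each reaction holds one molecule, with a five-membered ring made up of O2, N6, C9, N7 and C4.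

Two bonds are present on the right-hand side that are absent on the left: C9-N7 and O2-C4 form. C9-N6 drops to a double bond, and N7-C4 drops to a single bond. No pair of bonded atoms is separated outright, and the formal charges on N6 and O2 are gone.

The exchanged group stands directly on C9, which is an atom whose bonds change. On the left-hand side, C9 is the nitrile oxide carbon; on the right-hand side, it is the ring carbon bonded to N6 and N7.

A reaction energy is, for both members, the difference between the separate, relaxed molecules of the two sides, left-hand side subtracted from right-hand side; what is compared throughout is the reaction energy at B3LYP-D3(BJ)/def2-SVP in the gas phase; lower means further towards the negative; at 1.0 kcal/mol or less apart, two reaction energies are too close to call; reactants and products keep the structures optimised at B3LYP-D3(BJ)/def2-SVP, where their harmonic frequencies are computed as well; the zero-point-corrected energy of a molecule is its electronic energy together with what its harmonic vibrations hold at absolute zero.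

In electronic energy the trifluoromethyl member shows a reaction energy of -42.7 kcal/mol, the vinyl member one of -38.8 kcal/mol: the trifluoromethyl member is lower in reaction energy by 3.9 kcal/mol.

In the zero-point-corrected energy the reaction energy of the trifluoromethyl member is -38.9 kcal/mol and that of the vinyl member -34.5 kcal/mol; the difference comes to 4.4 kcal/mol, and the lower value belongs to the trifluoromethyl member.

The vinyl member's reaction energy less the trifluoromethyl member's equals the energy of an exchange on paper, in which the vinyl member's reaction runs forwards and the trifluoromethyl member's backwards.

Between electronic energy and the zero-point-corrected energy the shifts in reaction energy are +3.8 kcal/mol for the trifluoromethyl member, +4.3 kcal/mol for the vinyl member; with its sign, the difference is +3.9 kcal/mol before and +4.4 kcal/mol after the change, 0.5 kcal/mol apart.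

The count for this class covers 81 pairs built from 67 reactions: a pair's difference changes by a median of 0.8 kcal/mol, against 4.2 kcal/mol for a reaction energy alone, both as sizes; in eight pairs out of ten the change is 1.3 kcal/mol or less; for the 67 pairs that can be ranked in electronic energy, the ranking in the zero-point-corrected energy is the same in 61, reversed in none and too close to call in 6; the pairs counted for the class include this pair.

For one more pair from the class, take the difference as it stands in electronic energy and use that value in the zero-point-corrected energy: eight pairs out of ten stay within 1.3 kcal/mol; in 61 of the 67 ranked pairs the lower member stays the same; for a single reaction energy the median shift is 4.2 kcal/mol: at least twice a difference's 0.8 kcal/mol; the counts compare one setting with the other and give no verdict on the harmonic treatment.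

Held against that rule, this pair's difference changes by 0.5 kcal/mol, within the rule's 1.3 kcal/mol; the ranking is the same both times: the trifluoromethyl member lies lower in electronic energy and in the zero-point-corrected energy.

How often such an estimate holds was counted on some computed cases of the class; for further cases it may hold less often.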